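Let us begin with what you can read off the two molecules as drawn, `O=[C:9]=[CH:4]Br` and `C1CC1[CH:5]=[O:1]`. In `O=[C:9]=[CH:4]Br`, C4 carries a bromine and a hydrogen, and C9 carries the terminal oxygen and no hydrogen. C9 stands between two double bonds. In `[O:1]=[CH:5]C1CC1`, C5 carries a hydrogen and a cyclopropyl group, and O1 is the carbonyl oxygen on C5. What has to happen? C4-C5 forms and C9-O1 forms. C4-C9 drops to a single bond, and C5-O1 drops to a single bond. The product `O=[C:9]1[O:1][C@@H:5](C2CC2)[C@@H:4]1Br` has a four-membered ring. Bromine stays on C4, the cyclopropyl group stays on C5, and the terminal oxygen stays on C9.

What would you expect from these structures alone? The forecaster reasoned that two cumulated double bonds should leave C9 strongly electron-poor. It reasoned that the lone pairs of O1 should make C9 the natural first contact. It argued that the bromine on C4 should make C9 still more electrophilic. It thought that the cyclopropyl group on C5 should help carry the positive charge building there. It expected C4 to gain carbanion-like character and C5 to turn electron-poor as that contact grew. The forecaster concluded that C9-O1 should change before C4-C5. It pictured one transition state and no intermediate. From the structures one would expect a path in two stages. It expected the descent to the product to be mostly the closing of C4-C5. It judged that the transition state should sit near the middle of the path. It also guessed a figure for the barrier.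

Now you can follow the path itself, and you need two conventions for that. The level is B3LYP-D3(BJ)/def2-SVP in the gas phase and the energies are given in electronic energy, unless something else is named; a barrier is counted from the complex of the two partners. By bond order is meant the Wiberg bond order in the IAO basis, by charge the IAO charge.

At the reactant end of the stretch, look at the two contacts that will become bonds, C4-C5 and C9-O1. At 2% of the stretch of the path in which the bonds change the electronic energy at B3LYP-D3(BJ)/def2-SVP in the gas phase is 11.3 kcal/mol above the complex of the two partners, with C4-C5 at 2.72 Å (bond order 0.03), C9-O1 at 2.15 Å (0.13).

Next comes the saddle point. How high does it stand? The calculation gives a barrier in electronic energy above the complex of the two partners at B3LYP-D3(BJ)/def2-SVP in the gas phase that comes to 20.3 kcal/mol. Beside it stands a barrier in electronic energy above the complex of the two partners at ωB97M-V/def2-TZVP//B3LYP-D3(BJ)/def2-SVP in the gas phase that comes to 23.0 kcal/mol. On the height of the climb, the blind forecast of 24.0 kcal/mol for the barrier in electronic energy above the complex of the two partners at B3LYP-D3(BJ)/def2-SVP in the gas phase was 3.7 kcal/mol too high.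

Where does the transition state lie? The transition state lies at 32% of the stretch of the path in which the bonds change. At the transition state, C4-C5 is less advanced than C9-O1. The blind forecast that the transition state would be central holds: judged by how far the bond changes have come, the transition state is central.

Do these two bonds change together or one after the other? Take each bond on its own. C9-O1 is half changed at 29% of the stretch of the path in which the bonds change. C4-C5 is half changed at 46% of that stretch. Turning to the sequence, the blind forecast that C9-O1 would change before C4-C5 along the path has the numbers leaning its way: they put C9-O1 ahead, though not by enough on every measure for a firm call.

Now go to the product end of the stretch and look again at the same two contacts. At 98% of the stretch of the path in which the bonds change the electronic energy at B3LYP-D3(BJ)/def2-SVP in the gas phase is 9.7 kcal/mol below the complex of the two partners, with C4-C5 at 1.64 Å (bond order 0.92), C9-O1 at 1.37 Å (1.00).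

One question on the whole path is still open, and that is its shape. The blind forecast that the path would run in two stages does not hold: the path runs in one stage.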